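Take the reaction as drawn and read what sits at each reacting atom: `[CH:4]#[N+:2][CH2-:1].C[C:9]#[C:7]c1cccc(F)c1>>C[C:9]1=[C:7](c2cccc(F)c2)[CH2:1][N:2]=[CH:4]1`. As drawn, from left to right, this step is a 1,3-dipolar cycloaddition of a nitrile ylide to an alkyne.

What does the small molecule on the left carry? It is a chain of three heavy atoms with hydrogens and nothing else on it. C4 holds one hydrogen and a triple bond to N2. N2 bears the formal positive charge. C1 is a methylene end with two hydrogens and the formal negative charge. So no carbon substituent sits on any of the three atoms.

And the alkyne? You see a carbon-carbon triple bond between C9 and C7, with a different group at each end. C9 carries a methyl group. C7 carries a phenyl ring, and that ring has a fluorine meta to the alkyne. Neither alkyne carbon bears a hydrogen.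

Which atoms meet? The two ends of the chain, C1 and C4, bond to the two alkyne carbons, and the drawing fixes the pairing. C1-C7 forms, joining the methylene end to the carbon that bears the fluorophenyl ring. C4-C9 forms, joining the carbon with one hydrogen to the carbon with the methyl group. Two bonds form and none breaks. C9-C7 drops to a double bond.

What is new in the product? A neutral five-membered ring of C1, N2, C4, C9 and C7, with no formal charges left. In it, N2 is doubly bound to C4, and C1 is a ring methylene.

Geometries from B3LYP-D3(BJ)/def2-SVP; on them electronic energies in the gas phase, barriers from the separated molecules. 7.7 kcal/mol at B3LYP-D3(BJ)/def2-SVP, 10.1 kcal/mol at ωB97M-V/def2-TZVP: this step's barrier moves by +2.4 kcal/mol between the two. Among the 50 steps of its class computed alike the median move is +2.9 kcal/mol; between +2.4 kcal/mol and +4.6 kcal/mol lie eight of ten: this step lies at the lower edge of that span. For a next step of this class computed alike: add the class's median to the barrier at B3LYP-D3(BJ)/def2-SVP and allow for 1.7 kcal/mol: in eight of ten or more of these steps the sum lay that near the barrier at ωB97M-V/def2-TZVP. For this step too the sum came within the allowance: 10.6 kcal/mol, 0.5 kcal/mol from its barrier at ωB97M-V/def2-TZVP; taken as it is, the barrier at B3LYP-D3(BJ)/def2-SVP misses that at ωB97M-V/def2-TZVP by 2.4 kcal/mol; this step is one of the 50 steps counted.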